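`O=[C:3](O)[O:4][CH:9]=[CH2:6]`

Which bonds have to be made and broken among C3, O4, C6 and C9 in `O=[C:3](O)[O:4][CH:9]=[CH2:6]>>O=[C:3](O)[CH2:6][CH:9]=[O:4]`? The steps of one class all share one pattern of changing bonds between the same elements; in this step a carbon-carbon bond forms, a carbon-oxygen bond breaks, a carbon-oxygen single bond becomes a double bond and a carbon-carbon double bond becomes a single bond; the members are steps that start from one molecule, taken from a public data set and computed anew. Of a structure only the changing bonds, and which of them have an atom in common, decide on membership; 10 non-hydrogen atoms is the largest member's size.

What is the molecule that starts the step? It is vinyl hydrogen carbonate, a monoester of carbonic acid. C3 is the carbonate carbon, and it bears a doubly bonded oxygen, a hydroxyl group and O4. O4 is the bridging oxygen, joined by single bonds to C3 and to C9. C9 carries one hydrogen and a double bond to C6, the methylene end of the vinyl group, which carries two hydrogens. In this molecule C3 and C6 are linked through O4 and C9, a path of three bonds.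

What becomes of that chain of atoms? C3-O4 breaks and C3-C6 forms. C9-O4 rises to a double bond, and C9-C6 drops to a single bond. At the saddle point, C3, O4, C9 and C6 form a ring of four atoms.

What is new in the product? It is formylacetic acid, with the new bond C3-C6 in its carbon chain. C3 now heads a carboxylic acid group, C6 is a methylene carbon between C3 and C9, and C9 is an aldehyde carbon with O4 as its carbonyl oxygen.

Measured from the minimum at the reactant end of the path, the two barriers share one level, B3LYP-D3(BJ)/def2-SVP, which also gave geometries and harmonic frequencies; the gas counts as ideal, 1 atm, 298.15 K; in this class one molecule passes through the saddle point. The Gibbs free energy of activation is the electronic barrier plus the changes in zero-point energy and thermal enthalpy, plus the entropy term, which is minus the temperature times the change in entropy. In electronic energy the barrier is 54.5 kcal/mol, in free energy 53.8 kcal/mol: this step's correction comes to -0.7 kcal/mol. 79 steps of the class are counted: their median correction is -1.8 kcal/mol, and four of five run from -3.5 kcal/mol to -0.3 kcal/mol; this step's correction lies inside that range. Taking 1.8 kcal/mol off the electronic barrier of each of these steps gave the one in free energy to within 1.7 kcal/mol in at least four cases in five: the margin to keep. The rule's answer for this step is 52.7 kcal/mol, the calculated barrier 53.8 kcal/mol; they part by 1.1 kcal/mol: inside the margin.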